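Which bonds have to be made and broken in `C[C:11]1=[CH:5][C@@:4]2(C3OCCO3)[N:1]=[N:3][C@@H:7]1[N:10]=[N:6]2>>C[c:11]1[cH:7][n:3][n:1][c:4](C2OCCO2)[cH:5]1.[N:6]#[N:10]`? Breaking is all the drawing asks for: two bonds go, C7-N10 and N6-C4. As drawn, from left to right, this step is a retro-Diels-Alder loss of dinitrogen from the bicyclic adduct of an azine and an alkyne.

What does the reactant look like? It is a bicycle with bridgeheads C4 and C7, joined by three bridges of two atoms each: C5 and C11, drawn with a double bond between them; N1 and N3, also double-bonded; and N6 and N10, double-bonded as well. C4 bears a dioxolane ring, attached through the carbon between its two oxygens. C7 bears a hydrogen, C5 bears a hydrogen, and C11 bears a methyl group.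

And what is new on the right? Loss of the N6 and N10 bridge leaves C4, C5, C11, C7, N3 and N1 in one pyridazine ring. C7-N3, C7-C11, C4-N1 and C4-C5 gain double-bond character, while N1-N3 and C11-C5 lose double-bond character. N10-N6 rises to a triple bond, and that pair leaves as dinitrogen.

Electronic energies in the gas phase, barriers from the reactant at its lowest located minimum; both levels on geometries from B3LYP-D3(BJ)/def2-SVP. The barrier of this step: 1.5 kcal/mol at B3LYP-D3(BJ)/def2-SVP; 2.5 kcal/mol at ωB97M-V/def2-TZVP; the move, +1.0 kcal/mol. In its class the 54 steps computed alike have a median move of +0.9 kcal/mol; eight of ten are found in the span from +0.7 kcal/mol to +1.1 kcal/mol: this step lies inside that span. The ωB97M-V/def2-TZVP barrier of a next step computed alike is estimated from its B3LYP-D3(BJ)/def2-SVP barrier by adding the class's median, and 0.2 kcal/mol is the allowance: of the steps counted, eight of ten or more bear that out. This step's own barriers, 1.5 kcal/mol at B3LYP-D3(BJ)/def2-SVP and 2.5 kcal/mol at ωB97M-V/def2-TZVP, differ by 1.0 kcal/mol; the class's median added gives a sum of 2.4 kcal/mol, 0.1 kcal/mol away: within the allowance. The 54 steps counted include this step.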